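`COC[C:6](COC)=[S+:2][O-:1].FC(F)(F)[C:5]#[CH:4]`

The ring to keep in mind has five atoms, O1, S2, C6, C5 and C4, and it sits inside `COC[C:6](COC)=[S+:2][O-:1].FC(F)(F)[C:5]#[CH:4]>>COC[C:6]1(COC)[S:2][O:1][CH:4]=[C:5]1C(F)(F)F`. The step drawn here, read from left to right, is a 1,3-dipolar cycloaddition of a sulfine (a thiocarbonyl oxide) to an alkyne. Reading the drawing: C6 carries two methoxymethyl groups and is double-bonded to S2, and S2 carries the positive charge and O1 the negative one. On the other partner, C4 bears the hydrogen and C5 bears the trifluoromethyl group. Two bonds form: C6-C5 and O1-C4. C6-S2 drops to a single bond. Drawn triple in the alkyne, C5-C4 stands as a double bond in the product.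

What I want pinned down for later: how high is the climb to this saddle point? From which zero is it counted? And how far does the number move when the geometries stay frozen and the energy method changes?

Barriers are counted from the separated molecules; unless something else is named they are given in electronic energy, in the gas phase, at ωB97M-V/def2-TZVP//B3LYP-D3(BJ)/def2-SVP. For this saddle point the calculation has a barrier in electronic energy above the separated molecules at ωB97M-V/def2-TZVP//B3LYP-D3(BJ)/def2-SVP in the gas phase that comes to 16.0 kcal/mol.

Now the second zero: the minimum at the reactant end of the path, where the two molecules sit as a complex. This zero gives a barrier in electronic energy above the complex of the two partners at ωB97M-V/def2-TZVP//B3LYP-D3(BJ)/def2-SVP in the gas phase that comes to 22.1 kcal/mol. Next, the gap between the two zeros at the level that produced the geometries. Counted from the complex of the two partners the barrier in electronic energy at B3LYP-D3(BJ)/def2-SVP in the gas phase is 10.5 kcal/mol higher than counted from the separated molecules. The depth of the complex is no sharp number here: in a double-zeta basis close partners borrow each other's basis functions, and that lowers both the complex and the transition state by a few kcal/mol against the separated molecules.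

On to the energy method, with every structure held as it is. Keeping the structures of the saddle point and of the minima on both sides as B3LYP-D3(BJ)/def2-SVP gave them, the barrier in electronic energy above the separated molecules in the gas phase is 4.1 kcal/mol at B3LYP-D3(BJ)/def2-SVP, 13.8 kcal/mol at B3LYP/6-31G(d), 3.9 kcal/mol at B3LYP-D3(BJ)/6-31G(d), 16.8 kcal/mol at M06-2X/def2-TZVP and 16.0 kcal/mol at ωB97M-V/def2-TZVP. Measured against the level of the geometries, going from B3LYP-D3(BJ)/def2-SVP to B3LYP/6-31G(d)//B3LYP-D3(BJ)/def2-SVP, in electronic energy in the gas phase, raises the barrier, counted from the separated molecules, by 9.7 kcal/mol. In the same comparison, going from B3LYP-D3(BJ)/def2-SVP to B3LYP-D3(BJ)/6-31G(d)//B3LYP-D3(BJ)/def2-SVP, in electronic energy in the gas phase, moves the barrier, counted from the separated molecules, by 0.2 kcal/mol, which counts as about the same. Lastly, going from B3LYP-D3(BJ)/def2-SVP to M06-2X/def2-TZVP//B3LYP-D3(BJ)/def2-SVP, in electronic energy in the gas phase, raises the barrier, counted from the separated molecules, by 12.8 kcal/mol.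

Where does the step lead? Both new bonds are in place at the far end of the path, with the ring closed.

The step shows a -62.3 kcal/mol reaction energy in electronic energy between the minima at the two ends of the path at B3LYP-D3(BJ)/def2-SVP in the gas phase. It also shows a -53.4 kcal/mol reaction energy in electronic energy between the minima at the two ends of the path at ωB97M-V/def2-TZVP//B3LYP-D3(BJ)/def2-SVP in the gas phase.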